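The forecaster's first thought went to the step as drawn, `Cl/[CH:6]=[CH:2]/[CH:5]=[CH2:4].Fc1cccc(C[CH:7]=[O:1])c1>>Fc1cccc(C[C@@H:7]2[C@@H:6](Cl)[CH:2]=[CH:5][CH2:4][O:1]2)c1`. The step drawn here, read from left to right, is a hetero-Diels-Alder reaction of a diene with a heterodienophile. Partner A is `[CH2:4]=[CH:5]/[CH:2]=[CH:6]/Cl`, which bears C2, C4, C5 and C6, and partner B is `[O:1]=[CH:7]Cc1cccc(F)c1`, which bears O1 and C7. C6 and C4 are the two ends of the diene, C2 and C5 its inner carbons. C6 bears the chlorine, C4 is a bare methylene end, and a methylene group links C7 to the fluorinated benzene ring. Two bonds form, C6-C7 and C4-O1, and they close a six-membered ring that holds O1. In the drawn product C7-O1, C6-C2 and C5-C4 drop to single bonds, and C2-C5 rises to a double bond. The ring oxygen O1 then stands between C7 and C4, while C6 keeps the chlorine and C7 keeps the side chain.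

The forecaster judged the carbonyl group to be a poor partner for a diene that carries only a chlorine. With no Lewis acid present to polarise that carbonyl group, the barrier should stand above that of a typical all-carbon cycloaddition. The forecaster reasoned that the chlorine on C6 would neither raise nor lower the nucleophilicity of the diene by much. The forecaster assumed that the methylene group would insulate the fluorinated ring from the carbonyl group. For the geometry, the forecaster reasoned that C6 would be the more nucleophilic end of the diene (probably a mistake, as the chlorine should make the far end, C4, the more nucleophilic one) and would reach toward the electrophilic carbon C7. The oxygen was expected to be a poorer nucleophile toward the unactivated C4, so C4-O1 should stay the longer of the two new bonds. The forecaster pictured both new bonds as roughly half formed at the saddle point, and it concluded that the transition state should be central on the path.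

The calculation locates an exo transition state, in which the reacting atoms form a ring of six atoms, with a single imaginary frequency of 545i cm-1. The path has a single stage. For the energy of that point, energies are given in electronic energy at ωB97M-V/def2-TZVP//B3LYP-D3(BJ)/def2-SVP in the gas phase and a barrier is counted from the separated molecules, unless something else is named. A first figure for the climb is a barrier of 16.9 kcal/mol at B3LYP-D3(BJ)/def2-SVP in the gas phase, in electronic energy, above the separated molecules. The figure for the step itself is a barrier of 23.9 kcal/mol at ωB97M-V/def2-TZVP//B3LYP-D3(BJ)/def2-SVP in the gas phase, in electronic energy, above the separated molecules. The blind forecast of 29.0 kcal/mol for the barrier in electronic energy above the separated molecules at ωB97M-V/def2-TZVP//B3LYP-D3(BJ)/def2-SVP in the gas phase was 5.1 kcal/mol too high. For the two partners at the saddle point, the electronic distortion energy of partner A at B3LYP-D3(BJ)/def2-SVP in the gas phase, 27.1 kcal/mol, is larger than that of partner B, 13.3 kcal/mol. Between them acts an electronic interaction energy of -23.6 kcal/mol between the two distorted partners at the transition state at B3LYP-D3(BJ)/def2-SVP in the gas phase. Across the frontier orbitals of the two molecules, the gap from the HOMO of partner A to the LUMO of partner B at B3LYP-D3(BJ)/def2-SVP, 5.6 eV, and the gap from the HOMO of partner B to the LUMO of partner A at B3LYP-D3(BJ)/def2-SVP, 5.6 eV, are about the same. The path ends at the product, with a reaction energy of -30.3 kcal/mol at ωB97M-V/def2-TZVP//B3LYP-D3(BJ)/def2-SVP in the gas phase, in electronic energy, between the separate, relaxed molecules of the two sides.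

Back at the saddle point, the new carbon-carbon bond appears as C6-C7 measuring 2.09 Å at the transition state. The forecast of 2.05 Å for C6-C7 was 0.04 Å too short, which counts as a hit. The carbon-oxygen bond that closes the ring appears as C4-O1 measuring 1.99 Å. The forecast of 2.25 Å for C4-O1 was 0.26 Å too long. At the close of the path stand C6-C7 measuring 1.53 Å at the product end of the path and C4-O1 measuring 1.41 Å. In the motion across the saddle point, C6-C7 makes up 55% of the stretching of the two forming bonds in the imaginary mode, and C4-O1 makes up 45% of the stretching of the two forming bonds in the imaginary mode.

To follow the changing bonds through the structure, bond orders are Wiberg bond orders in the IAO basis and charges are IAO charges, at B3LYP-D3(BJ)/def2-SVP. The optimised saddle point carries C6-C7 with a bond order of 0.44 at the transition state and C4-O1 with a bond order of 0.38. The diene chain has C6-C2 with a bond order of 1.39, C2-C5 with a bond order of 1.43 and C5-C4 with a bond order of 1.44. The carbonyl unit has C7-O1 with a bond order of 1.44. Between the two molecules, partner A has given up 0.18 e of charge at the transition state, and partner B has taken up 0.18 e of charge at the transition state. The methylene end of the diene shows a charge of -0.26 e on C4 at the reactant end of the path and then a charge of -0.11 e on C4 at the transition state. The carbonyl oxygen shows a charge of -0.37 e on O1 at the reactant end of the path and then a charge of -0.43 e on O1 at the transition state. Each new bond can also be placed on its own scale: C6-C7 has made 45% of its change in bond order, and C4-O1 has made 39% of its change in bond order. On average the two forming bonds stand at 42% of their change in bond order. As for the position of the saddle point on the path, the blind forecast that the transition state would be central holds: the transition state is central.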